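The bonds to make and break can be read off `[H]/N=[C:8](\C(=C)N)[C:7]#[N:9]>>[H]/N=[C:8](\C(=C)N)[N+:9]#[C-:7]`: C8-N9 forms and C8-C7 breaks. This step is classed by the bonds that change in it: a carbon-nitrogen bond forms and a carbon-carbon bond breaks; the other members are steps that start from one molecule, taken from two public data sets and computed anew, that share this pattern. The class takes in which changing bonds share an atom and leaves out all else in a structure; in size the members go up to 10 non-hydrogen atoms.

What is the reactant? It is an open chain of four carbon atoms, with no ring. The chain starts at a methylene end, whose double bond leads to a carbon bearing an amino group. That carbon is joined by a single bond to C8, and C8 is joined by a single bond to C7, the carbon of the cyano group. N9 is the far end of the cyano group, tied to C7 by a triple bond.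

What surrounds the reacting atoms? C8 has three neighbours: C7, the amino-bearing carbon, and an imine nitrogen held by a double bond and carrying one hydrogen. C7 has C8 and N9 as its neighbours, and N9 has C7 alone. All three atoms are without formal charge, and both changing bonds share C8.

What is new in the product? C8 now bears an isocyano group through the new bond to N9. N9 carries a formal positive charge and has two neighbours, C8 and C7. C7 is now the terminal atom, with a formal negative charge.

On geometries from B3LYP-D3(BJ)/def2-SVP throughout: electronic energies in the gas phase, with barriers from the minimum at the reactant end of the path.

+0.1 kcal/mol: by so much this step's barrier moves from B3LYP/def2-SVP, 56.8 kcal/mol, to B3LYP-D3(BJ)/def2-SVP, 56.9 kcal/mol. Of its class 297 steps are computed alike: for them that move has a median of -0.3 kcal/mol, and eight of ten lie between -1.0 kcal/mol and +0.4 kcal/mol: this step lies inside that span. In the median the class hardly moves, by -0.3 kcal/mol: what matters is the allowance; for a next step of this class computed alike, add the class's median to its barrier at B3LYP/def2-SVP and allow 0.7 kcal/mol either way for the barrier at B3LYP-D3(BJ)/def2-SVP: the sum lay that near in eight of ten or more of the steps counted. Taken as it is, this step's barrier at B3LYP/def2-SVP misses the one at B3LYP-D3(BJ)/def2-SVP by 0.1 kcal/mol; the class's median added gives a sum of 56.5 kcal/mol, 0.4 kcal/mol away: within the allowance; on this step the median added makes the miss larger, not smaller. The 297 steps counted include this step.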